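Which bonds change in this step: `CCO[c:9]1c(C)cc2nncc(-c3cnc(N4CCC(C(C)(C)O)CC4)c(C)c3)c2[cH:7]1.[CH3:3]>>CCO[C:9]1=C(C)C=C2N=NC=C(c3cnc(N4CCC(C(C)(C)O)CC4)c(C)c3)[C]2[C@H:7]1[CH3:3]`?

One bond has to form: C7-C3, between the ring carbon C7 and the methyl carbon C3. As drawn, no bond breaks. The ring bond C9-C7 falls to a single bond. The change drawn is an attack of a small carbon radical on a carbon of a six-membered aromatic ring.

Now let us read what surrounds the reacting atoms. C7 carries a hydrogen in the substrate, and that hydrogen stays on C7 in the product. One neighbour of C7 is C9, which bears the ethoxy group. The other neighbour of C7 is a ring-fusion carbon. In the drawn product, C9 is double-bonded to the ring carbon that bears a methyl group, and the unpaired electron is drawn on that ring-fusion carbon.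

Two questions about geometry come next. How far apart are C7 and C3 in the transition structure? And how much has the ring bond C9-C7 stretched there? The optimised structure shows C7-C3 of length 2.23 Å at the saddle, beside a C9-C7 distance of 1.39 Å in the transition state. The ring bond has its own reference: the computation finds C9-C7 measuring 1.37 Å at the path's start. On the other side of the step, the structure shows C9-C7 measuring 1.50 Å at the end of the path and a C7-C3 distance of 1.55 Å in the path's last minimum.

What is the barrier, and where does the step finish in energy? For the energies, the scale is gas-phase electronic energy, from the isolated molecules. The energies and coordinates stem from OrbMol v2, which is a neural network potential. The addition of C3 to C7 costs a barrier of 5.3 kcal/mol. The step closes with a reaction energy that comes to -23.9 kcal/mol between the separated, relaxed molecules of the two sides. The path was followed from a single starting conformer. The potential approximates ωB97M-V/def2-TZVPD. The energy of the separated reactants was raised by four tenths of a kcal/mol, a shift fitted to DFT on steps of this kind.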